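Two bonds have to break in `COC(=O)O[C:5]1=[CH:7][C@H:6](C)[N:1]=[N:2][CH2:3]1>>COC(=O)O[C:5](/[CH:7]=[CH:6]/C)=[CH2:3].[N:1]#[N:2]`: C6-N1 and C3-N2. Both tie the nitrogen pair to carbon. With neither left, N1 and N2 leave as dinitrogen, and N2-N1 ends as a triple bond. The carbons rearrange their double bonds: C6-C7 rises to a double bond, C5-C3 rises to a double bond, and C7-C5 drops to a single bond. The starting ring has six atoms, C5, C7, C6, N1, N2 and C3, and it opens to leave the four carbons C3, C5, C7 and C6 in a row. The methyl group stays on C6, and the carbonate group stays on C5 through its oxygen.

The step drawn here, read from left to right, is a retro-Diels-Alder loss of dinitrogen from a 3,6-dihydropyridazine to a diene.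

The saddle point and the minima on both sides were optimised at B3LYP-D3(BJ)/def2-SVP, and every other level used here is a single point on those geometries. As someone who reads barriers in papers, I want to know what a change of level does to this one. How far does the number move on these same structures, and in which direction? How high is the barrier itself at each level? Energies are given in electronic energy at B3LYP-D3(BJ)/def2-SVP in the gas phase, unless something else is named, and a barrier is counted from the reactant at its lowest located minimum.

I take the names in order, beginning with the levels that keep the functional and swap the basis set. In the calculation, set against B3LYP-D3(BJ)/def2-SVP, B3LYP-D3(BJ)/6-31G(d)//B3LYP-D3(BJ)/def2-SVP moves the barrier, counted from the reactant at its lowest located minimum, by 0.9 kcal/mol, which counts as about the same, both in electronic energy in the gas phase. The other basis set on that functional comes next: set against B3LYP-D3(BJ)/def2-SVP, B3LYP-D3(BJ)/def2-TZVP//B3LYP-D3(BJ)/def2-SVP lowers the barrier, counted from the reactant at its lowest located minimum, by 1.8 kcal/mol, both in electronic energy in the gas phase.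

The remaining pair of levels change functional and basis set at once. For the first of the pair, set against B3LYP-D3(BJ)/def2-SVP, M06-2X/6-31G(d)//B3LYP-D3(BJ)/def2-SVP raises the barrier, counted from the reactant at its lowest located minimum, by 2.9 kcal/mol, both in electronic energy in the gas phase. Then the other one: set against B3LYP-D3(BJ)/def2-SVP, PBE0-D3(BJ)/def2-TZVP//B3LYP-D3(BJ)/def2-SVP raises the barrier, counted from the reactant at its lowest located minimum, by 2.2 kcal/mol, both in electronic energy in the gas phase.

Those are differences, and a route plan needs the heights themselves, taken in the same order. In the calculation, keeping the structures of the saddle point and of the minima on both sides as B3LYP-D3(BJ)/def2-SVP gave them, the barrier in electronic energy above the reactant at its lowest located minimum in the gas phase is 9.1 kcal/mol at B3LYP-D3(BJ)/def2-SVP, 8.2 kcal/mol at B3LYP-D3(BJ)/6-31G(d), 7.3 kcal/mol at B3LYP-D3(BJ)/def2-TZVP, 11.9 kcal/mol at M06-2X/6-31G(d) and 11.3 kcal/mol at PBE0-D3(BJ)/def2-TZVP.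

What about the two ends of the step, with the diene `C=C(/C=C/C)OC(=O)OC` and dinitrogen apart from each other? The step comes out with a -32.8 kcal/mol reaction energy in electronic energy between the separate, relaxed molecules of the two sides at B3LYP-D3(BJ)/def2-SVP in the gas phase. Next comes a -31.1 kcal/mol reaction energy in electronic energy between the separate, relaxed molecules of the two sides at B3LYP-D3(BJ)/6-31G(d)//B3LYP-D3(BJ)/def2-SVP in the gas phase. The same comparison then returns a -38.1 kcal/mol reaction energy in electronic energy between the separate, relaxed molecules of the two sides at B3LYP-D3(BJ)/def2-TZVP//B3LYP-D3(BJ)/def2-SVP in the gas phase. A fourth figure is a -31.9 kcal/mol reaction energy in electronic energy between the separate, relaxed molecules of the two sides at M06-2X/6-31G(d)//B3LYP-D3(BJ)/def2-SVP in the gas phase. The closing entry is a -28.6 kcal/mol reaction energy in electronic energy between the separate, relaxed molecules of the two sides at PBE0-D3(BJ)/def2-TZVP//B3LYP-D3(BJ)/def2-SVP in the gas phase.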